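I take no reaction on trust until I have read its atoms one by one. `C[C:6]1=[C:5](N)[O:10][O:13][CH2:8]1` is the single starting molecule of the first reaction, and `C[C:1](O)=[O:2]` with `N[N:9]=[C:3]=O` are the two starting molecules of the second reaction.

I begin with the first reaction's molecule. It is a ring of five atoms, three carbons and two oxygens. Going round, I read C6, C5, O10, O13 and C8. C6 carries a methyl group and C5 an amino group, and these two carbons are drawn with a double bond between them. O10 is bonded to C5, and O13 is bonded to the methylene carbon C8. The two oxygens are joined to each other, a peroxide link inside the ring. C8 is also bonded to C6, and there the ring closes.

What stands on the other side of the arrow? `C[C:6](/[C:5](N)=[O+:10]\[O-:13])=[CH2:8]` is an open chain. I count the changes: one bond breaks and no bond forms. The bond in question is C8-O13, which breaks. The ring of the starting molecule is no longer there. Everything else is a shift of double bonds along the chain. C8-C6 rises to a double bond, C5-C6 drops to a single bond, and C5-O10 rises to a double bond. New at the end is a methylene end at C8, doubly bonded to C6. New as well are two formal charges, positive on O10 and negative on O13. O13 is now bonded to O10 alone. The methyl group and the amino group stay on the carbons that bore them, and the link between the two oxygens is drawn as it was.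

Now the second reaction, checked the same way. `C[C:1](O)=[O:2]` is acetic acid: C1 carries a methyl group, a hydroxyl group and the doubly bonded oxygen O2. `N[N:9]=[C:3]=O` is an isocyanate whose nitrogen N9 carries an amino group. N9 is doubly bonded to C3, and C3 is doubly bonded to a further oxygen that has no label. The product `C[C@@:1]1(O)[O:2][C:3](=O)[N:9]1N` is one molecule, and it holds a ring of four atoms. Here two bonds form and no bond breaks. C1-N9 forms and O2-C3 forms. C1-O2 drops to a single bond, and N9-C3 drops to a single bond. Going round the new ring I read C1, O2, C3 and N9, and at the saddle point the reacting atoms likewise form a ring of four atoms. C1 now has four single bonds, to the methyl group, the hydroxyl group, O2 and N9, and it is drawn as a stereocentre. C3 keeps its outer doubly bonded oxygen, and N9 keeps its amino group.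

Where are the two alike? Both are built from carbon, nitrogen, oxygen and hydrogen. Both have a methyl group and an amino group that are carried through untouched, and both have a small ring with two heteroatoms on one side of the arrow. Where do they part? One opens a ring and the other closes one. One ends with formal charges drawn on two oxygens, and the other ends with none. One contains a link between two oxygens, and the other has no such link. One molecule ends as one molecule, and two molecules end as one. Many things differ, then, and I single out none of them by myself.

Counting what goes in and checking the atoms of each changing bond, two molecules go into the second reaction, one into the first reaction; in neither is a hydrogen among the atoms whose bonds form or break.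

All barriers here stand at ωB97M-V/def2-TZVP on geometries from B3LYP-D3(BJ)/def2-SVP in the gas phase; the first reaction's barriers are counted from the minimum at the reactant end of the path, the second's from the separated molecules. Temperature 298.15 K; zero-point and thermal terms from a frequency calculation at B3LYP-D3(BJ)/def2-SVP. The first reaction's barrier in kcal/mol: electronic energy 38.0; with zero-point energy 36.4; enthalpy 36.4; free energy (harmonic, 1 atm) 36.4; free energy (low modes after Grimme, 1 M) 36.4. From electronic energy to free energy, the second reaction's barrier in kcal/mol reads 23.1 (electronic energy), 24.3 (zero-point energy added), 23.3 (enthalpy), 37.1 (free energy, harmonic, 1 atm), 35.2 (free energy, low modes after Grimme, 1 M). From 1 atm to 1 M: the second reaction's free-energy barrier, in which two molecules become one saddle point, falls by 1.9 kcal/mol at 298.15 K (RT ln 24.46); the first reaction's, in which one species goes in, stays as it is. What is left of the last step once the standard state is set aside, 0.0 in the first reaction and 0.0 kcal/mol in the second, is the low modes' treatment after Grimme.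

Two molecules meet in a ring of four atoms, and one ring of five opens by itself: from enthalpy to free energy (harmonic, 1 atm) the second reaction's barrier shifts by +13.8 and the first reaction's by 0.0 kcal/mol; 13.8 kcal/mol lies between the two steps, and the higher one is the second reaction's. The peroxide ring is one molecule at the start and still one structure at its saddle point. The first reaction: translation 0.0, rotation 0.0, vibrations 0.0 kcal/mol: together the step of 0.0 kcal/mol from enthalpy to free energy (harmonic, 1 atm). Acetic acid and the isocyanate are two molecules at the start and one structure at the saddle point. Of the second reaction's step of +13.8 kcal/mol from enthalpy to free energy (harmonic, 1 atm), translation gives +10.8, rotation +5.4, the vibrations -2.4 kcal/mol. With one molecule going in on one side and two on the other, of the two steps from enthalpy to free energy, the motion of whole molecules (translation and rotation) gives +16.2 in the second reaction and 0.0 kcal/mol in the first reaction: in the second reaction the vibrations give back a part of what the lost motion costs. Checked against other pairs of one molecule and two, the step from enthalpy to free energy is the higher for the reaction from two molecules, as in 100 of 100 pairs of this kind. Two molecules that move and turn freely become one structure at the saddle point; motions of whole molecules become vibrations, entropy is lost, and at 298.15 K that loss raises the free-energy barrier. For the ring opening and the ring closure in turn, the step that moves the barrier most is the step from electronic energy to electronic energy with zero-point energy in the first reaction (-1.6 kcal/mol) and the step from enthalpy to free energy (harmonic, 1 atm) in the second (+13.8 kcal/mol). Between the lone ring and the pair of molecules, the first reaction's barrier is the higher in both: by 14.9 kcal/mol in electronic energy and by 1.2 kcal/mol in free energy (low modes after Grimme, 1 M), a gap narrower by 13.7 kcal/mol.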